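I look at the drawing first: `c1ccc(-[c:4]2[cH:5]cc[c:2]([O:11][CH2:1][CH:9]=[CH2:8])[cH:10]2)cc1>>C1=C[CH:5]=[C:4](c2ccccc2)[C@@H:10]([CH2:8][CH:9]=[CH2:1])[C:2]1=[O:11]`. Ring carbon C2 carries the oxygen O11. O11 carries the allyl chain, which runs from C1 through C9 to C8. C10 stands next to C2 and bears a hydrogen. On its other side sits C4, and C4 carries the phenyl group. So the ring carbon that reacts lies between the oxygen-bearing carbon and the phenyl-bearing carbon.

Now I commit to the bonds. C10-C8 forms. O11-C1 breaks. C2-O11 rises to a double bond, and C1-C9 rises to a double bond. C9-C8 drops to a single bond. On the right side, C10 is tetrahedral and the ring is a dienone. The ring at the transition state has six atoms, and its shape is a chair.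

The step drawn here, read from left to right, is a Claisen-type [3,3]-sigmatropic rearrangement of an allyl vinyl or allyl aryl ether, sulfide or amine.

What height and what balance come from that? The forecaster reasoned that the step would spend the aromatic stabilisation of the ring and would gain a carbonyl bond and a new carbon-carbon bond. The forecaster judged that trade to be roughly balanced. The forecaster expected conjugation with the phenyl group to lower the product slightly. The forecaster expected the phenyl group beside C10 to push the barrier upward. The forecaster concluded that the barrier would be that of a sluggish thermal process and that the dienone would lie below the ether.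

I need an energy now. Energies are given in electronic energy at ωB97M-V/def2-TZVP//B3LYP-D3(BJ)/def2-SVP in the gas phase and a barrier is counted from the reactant at its lowest located minimum, unless something else is named. The calculation gives a 39.5 kcal/mol barrier in electronic energy above the reactant at its lowest located minimum at ωB97M-V/def2-TZVP//B3LYP-D3(BJ)/def2-SVP in the gas phase. The blind forecast of 32.0 kcal/mol for the barrier in electronic energy above the reactant at its lowest located minimum at ωB97M-V/def2-TZVP//B3LYP-D3(BJ)/def2-SVP in the gas phase turned out 7.5 kcal/mol too low.

Next I turn to the level of theory. Keeping the structures of the saddle point and of the minima on both sides as B3LYP-D3(BJ)/def2-SVP gave them, the barrier in electronic energy above the reactant at its lowest located minimum in the gas phase is 33.6 kcal/mol at B3LYP-D3(BJ)/def2-SVP, 35.4 kcal/mol at B3LYP/6-31G(d), 41.0 kcal/mol at M06-2X/6-31G(d), 37.8 kcal/mol at ωB97X-D/6-311+G(d,p) and 39.5 kcal/mol at ωB97M-V/def2-TZVP. I take the shifts one at a time. With B3LYP-D3(BJ)/def2-SVP as the reference, B3LYP/6-31G(d)//B3LYP-D3(BJ)/def2-SVP gives a barrier, counted from the reactant at its lowest located minimum, that is 1.8 kcal/mol higher, in electronic energy in the gas phase. Next, with B3LYP-D3(BJ)/def2-SVP as the reference, M06-2X/6-31G(d)//B3LYP-D3(BJ)/def2-SVP gives a barrier, counted from the reactant at its lowest located minimum, that is 7.4 kcal/mol higher, in electronic energy in the gas phase. Then, with B3LYP-D3(BJ)/def2-SVP as the reference, ωB97X-D/6-311+G(d,p)//B3LYP-D3(BJ)/def2-SVP gives a barrier, counted from the reactant at its lowest located minimum, that is 4.2 kcal/mol higher, in electronic energy in the gas phase.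

The continuum models come at the end of this round. The barrier, counted from the reactant at its lowest located minimum, falls by 1.6 kcal/mol on the way from the gas phase into a conductor-like polarizable continuum model of acetonitrile, at B3LYP-D3(BJ)/def2-SVP, in electronic energy. Next, the barrier, counted from the reactant at its lowest located minimum, moves by 0.9 kcal/mol on the way from the gas phase into the SMD (solvation model based on density) continuum model of acetonitrile, at B3LYP-D3(BJ)/def2-SVP, in electronic energy: the two values count as about the same. Then, the barrier, counted from the reactant at its lowest located minimum, moves by 0.9 kcal/mol on the way from the gas phase into a conductor-like polarizable continuum model of toluene, at B3LYP-D3(BJ)/def2-SVP, in electronic energy: the two values count as about the same. Finally, the barrier, counted from the reactant at its lowest located minimum, moves by 0.4 kcal/mol on the way from the gas phase into the SMD (solvation model based on density) continuum model of toluene, at B3LYP-D3(BJ)/def2-SVP, in electronic energy: the two values count as about the same.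

Where does the step lead? The path ends with a 9.5 kcal/mol reaction energy in electronic energy between the minima at the two ends of the path at ωB97M-V/def2-TZVP//B3LYP-D3(BJ)/def2-SVP in the gas phase. The calculation also has a 10.0 kcal/mol reaction energy in electronic energy between the minima at the two ends of the path at B3LYP-D3(BJ)/def2-SVP in the gas phase. I also note an 8.2 kcal/mol reaction energy in electronic energy between the reactant and the product, each at its lowest located minimum at ωB97M-V/def2-TZVP//B3LYP-D3(BJ)/def2-SVP in the gas phase. The blind forecast of -3.0 kcal/mol for the reaction energy in electronic energy between the reactant and the product, each at its lowest located minimum at ωB97M-V/def2-TZVP//B3LYP-D3(BJ)/def2-SVP in the gas phase turned out 11.2 kcal/mol too low.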